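`CC[C:4]#[N+:8][CH2-:9].COC(OC)[C:2]#[C:7]C`

Question: what happens to the barrier and to the transition state of this ring-forming addition when the dimethoxymethyl group on the alkyne is exchanged for a 3,5-difluorophenyl group?

Both reactions start from the same partner, `[CH2-:9][N+:8]#[C:4]CC`, with an ethyl group on C4 and a methylene end at C9, joined through N8. Both alkynes carry a methyl group on C7. The dimethoxymethyl member runs as `CC[C:4]#[N+:8][CH2-:9].COC(OC)[C:2]#[C:7]C>>CC[C:4]1=[N:8][CH2:9][C:7](C)=[C:2]1C(OC)OC`, and the 3,5-difluorophenyl member runs as `CC[C:4]#[N+:8][CH2-:9].C[C:7]#[C:2]c1cc(F)cc(F)c1>>CC[C:4]1=[N:8][CH2:9][C:7](C)=[C:2]1c1cc(F)cc(F)c1`. In each reaction the same two bonds form, C4-C2 and C9-C7, and the triple bonds C2-C7 and C4-N8 are drawn as double bonds in the product. The product in each case is a five-membered ring with one nitrogen atom.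

The group that changes sits directly on C2, an atom that gains a bond, and C7 is its neighbour. This raises several questions. What does the exchange do to the barrier? Does C4-C2, the bond that ends on the substituted carbon, respond to it, or does C9-C7, one atom off? How evenly do the two new bonds grow, and where does the step end?

The barrier is the thing to settle at the start. Unless something else is named, barriers are counted from the complex of the two partners and given in electronic energy, in the gas phase, at ωB97M-V/def2-TZVP//B3LYP-D3(BJ)/def2-SVP. From the dimethoxymethyl member to the 3,5-difluorophenyl member the barrier in electronic energy above the complex of the two partners at ωB97M-V/def2-TZVP//B3LYP-D3(BJ)/def2-SVP in the gas phase goes up by 1.3 kcal/mol, from 11.9 kcal/mol to 13.2 kcal/mol.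

Now the transition state of each member, bond by bond. Bond orders are Wiberg bond orders in the IAO basis, at B3LYP-D3(BJ)/def2-SVP. The bond to ask about at the outset is C4-C2, then C9-C7. The two members are about the same in the mean share of their change in bond order that the two forming bonds have made, the share of its change in bond order that C4-C2 has made and the share of its change in bond order that C9-C7 has made, all at the transition state. Inside the dimethoxymethyl member, C9-C7 and C4-C2 are about equally far along at the transition state of the dimethoxymethyl member. And the position of the saddle point on the path? The transition state is early in both members.

What differs is the evenness of the two bond changes. The synchronicity at the transition state of the dimethoxymethyl member, 0.98, is larger than that at the transition state of the 3,5-difluorophenyl member, 0.82.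

Where does each path end, once the ring is closed? The reaction energy in electronic energy between the minima at the two ends of the path at ωB97M-V/def2-TZVP//B3LYP-D3(BJ)/def2-SVP in the gas phase for the dimethoxymethyl member, -92.9 kcal/mol, is lower than that for the 3,5-difluorophenyl member, -89.8 kcal/mol.

The method that supplied the geometries gives a second pair of barriers to set beside the first. The dimethoxymethyl member has a 10.8 kcal/mol barrier in electronic energy above the complex of the two partners at B3LYP-D3(BJ)/def2-SVP in the gas phase for the dimethoxymethyl member. The 3,5-difluorophenyl member has a 12.3 kcal/mol barrier in electronic energy above the complex of the two partners at B3LYP-D3(BJ)/def2-SVP in the gas phase for the 3,5-difluorophenyl member.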